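Notes for later, on this step: `O=[N+]([O-])c1cccc(-[c:8]2[n:7][n:10][cH:4][n:9][n:1]2)c1.CO[C:3]#[CH:5]>>CO[C:3]1=[CH:5][C@@H:4]2[N:10]=[N:7][C@@:8]1(c1cccc([N+](=O)[O-])c1)[N:1]=[N:9]2`

Groups on the reacting atoms come first. The left-hand molecule has a six-membered ring with four nitrogens and two carbons. Its carbons are C8 and C4, opposite each other across the ring. C8 carries the nitrophenyl group and C4 carries a hydrogen, and each has two ring nitrogens next to it: N7 and N1 beside C8, N10 and N9 beside C4. The right-hand molecule is an alkyne with the methoxy group on C3 and a hydrogen on C5. So neither molecule has two alike ends.

As drawn, from left to right, this step is a Diels-Alder reaction of an azine with an alkyne.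

Reading the drawn product: C8-C3 forms and C4-C5 forms, which puts the methoxy carbon next to the nitrophenyl carbon and the hydrogen-bearing C5 next to C4. C3-C5 drops from a triple to a double bond. N1-N9 and N7-N10 rise to double bonds, and C8-N1, C8-N7, N9-C4 and N10-C4 drop to single bonds. In the drawn product C8 and C4 each have four neighbours.

Conventions for these notes: by bond order is meant the Wiberg bond order in the IAO basis. Also, energies are given in electronic energy at B3LYP-D3(BJ)/def2-SVP in the gas phase and a barrier is counted from the complex of the two partners, unless something else is named.

The structures leave two things open: where on the path the transition state sits, and how the two new bonds share out their change.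

On the path itself the bonds to watch are C8-C3 and C4-C5, and the point at 3% of the stretch of the path in which the bonds change has an electronic energy at B3LYP-D3(BJ)/def2-SVP in the gas phase of 9.5 kcal/mol above the complex of the two partners, with 2.87 Å for C8-C3 (bond order 0.03), 2.43 Å for C4-C5 (0.09).

Where does the transition state lie? 34% of the stretch of the path in which the bonds change lies before the transition state.

How high is that saddle point? The calculation has a 19.3 kcal/mol barrier at B3LYP-D3(BJ)/def2-SVP in the gas phase, in electronic energy, above the complex of the two partners, and beside it stands a 23.7 kcal/mol barrier at ωB97M-V/def2-TZVP//B3LYP-D3(BJ)/def2-SVP in the gas phase, in electronic energy, above the complex of the two partners.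

Which of the two new bonds has come further there? At the transition state, C8-C3 is less advanced than C4-C5.

Do C8-C3 and C4-C5 change together or one after the other? Along the path C4-C5 changes before C8-C3. Along the path the bonds change in one stage. Bond by bond, C4-C5 is half changed at 35% of the stretch of the path in which the bonds change, and C8-C3 is half changed at 70% of that stretch.

Then C8 and C3 are the atoms to look at, with C4 and C5 beside them, and the point at 75% of the stretch of the path in which the bonds change has an electronic energy at B3LYP-D3(BJ)/def2-SVP in the gas phase of 0.1 kcal/mol below the complex of the two partners, with 2.04 Å for C8-C3 (bond order 0.56), 1.55 Å for C4-C5 (0.94). The point at 75% of that stretch is not the path's end: its energy stands 34.7 kcal/mol above the minimum at the product end of the path. Across the step the calculation has a -34.8 kcal/mol reaction energy at B3LYP-D3(BJ)/def2-SVP in the gas phase, in electronic energy, between the minima at the two ends of the path.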